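As drawn, the reactant carries an acetoxymethyl chain on one ring carbon and two methyl groups on the neighbouring ring carbon, and the step reads `CC(=O)OC[C@@H:1]1[O:8][C:4](=O)[C:7]1(C)C>>CC(=O)OC[CH:1]=[O:8].C[C:7](C)=[C:4]=O`. As drawn, from left to right, this step is a [2+2] cycloreversion of a beta-lactone to a ketene and a carbonyl compound. The reactant `CC(=O)OC[C@@H:1]1[O:8][C:4](=O)[C:7]1(C)C` is one molecule with a four-membered ring, made up of one oxygen and three carbons. In that ring, C4 is the carbonyl carbon of the lactone, bonded to the ring oxygen O8 and to C7. C7 is a quaternary carbon that bears the two methyl groups. C1, bonded to both O8 and C7, bears the acetoxymethyl chain and one hydrogen, and it is drawn as a stereocentre. Two molecules stand on the product side. The aldehyde `CC(=O)OC[CH:1]=[O:8]` contains C1 and O8, and the ketene `C[C:7](C)=[C:4]=O` contains C7 and C4. C7-C1 breaks and O8-C4 breaks, and neither bond remains on the product side. No pair of atoms that stood apart in the reactant is bonded in the products. C1-O8 rises to a double bond, which is the carbonyl group of the aldehyde. C7-C4 rises to a double bond within the ketene unit. The stereocentre drawn at C1 is gone in the aldehyde. The level is B3LYP-D3(BJ)/def2-SVP in the gas phase, for geometries and harmonic frequencies too; both reaction energies are differences between the separate, relaxed molecules of the two sides, product side less reactant side; in this class one molecule becomes two. In electronic energy the reaction energy is 36.0 kcal/mol, with zero-point energy 31.2 kcal/mol: this step's correction comes to -4.8 kcal/mol. Zero-point energy is what vibrations hold even at absolute zero; one molecule ends as two, so some vibrations have turned into free motion, and the product side holds less zero-point energy. Over 8,144 computed steps of every class in which one molecule becomes two (up to 24 non-hydrogen atoms), the median of the corrections is -3.8 kcal/mol and four in five fall between -5.0 kcal/mol and -2.4 kcal/mol; so a step of no known class is estimated by its electronic reaction energy less 3.8 kcal/mol, with 1.4 kcal/mol as the margin. Set apart as this class, 167 counted steps show a median correction of -5.1 kcal/mol, with -5.8 kcal/mol to -4.6 kcal/mol for four in five; the step told here stands inside that range. Knowing the class sharpens the estimate: take 5.1 kcal/mol off the electronic reaction energy of a further step to reach the one with zero-point energy, margin 0.7 kcal/mol, as far as that range reaches from the median; such a margin covers the correction alone and says nothing of how accurate either reaction energy is. On this step the coarser rule gives 32.2 kcal/mol against 31.2 kcal/mol computed: 1.0 kcal/mol apart, inside the coarser rule's margin of 1.4 kcal/mol. The class's rule on this step: 36.0 kcal/mol less 5.1 kcal/mol gives 30.9 kcal/mol, 0.3 kcal/mol from the computed 31.2 kcal/mol, inside the class's margin of 0.7 kcal/mol; of the two the class's rule lands nearer.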